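`Fc1ccccc1[C:6]#[N+:1][S-:2].C[C:5]#[C:4]CO>>C[c:5]1[c:6](-c2ccccc2F)[n:1][s:2][c:4]1CO`

`Fc1c(F)c(F)c([C:6]#[N+:1][S-:2])c(F)c1F.C[C:5]#[C:4]CO>>C[c:5]1[c:6](-c2c(F)c(F)c(F)c(F)c2F)[n:1][s:2][c:4]1CO`

One class holds both reactions shown: taken from left to right as drawn, either one is a 1,3-dipolar cycloaddition of a nitrile sulfide to an alkyne.

One group is changed between the two structures: the aryl group on C6. The 2-fluorophenyl member has a phenyl ring with one fluorine, on a ring carbon next to the carbon attached to C6; the pentafluorophenyl member has fluorine on all five free ring carbons. On the left-hand side of each reaction stand two separate molecules. One is the nitrile sulfide, a chain of C6, N1 and S2, with a triple bond C6-N1, a formal plus charge on N1 and a formal minus charge on S2. The other is the alkyne, with a triple bond C5-C4, a methyl group on C5 and a hydroxymethyl group on C4. On the right-hand side stands one uncharged molecule, an isothiazole: a five-membered ring of C6, N1, S2, C4 and C5. It has two bonds that the left-hand side lacks: C6-C5 and S2-C4. No pair of atoms bonded on the left-hand side comes apart on the right-hand side. C6-N1 and C5-C4 are triple bonds on the left-hand side and ring bonds on the right-hand side, and those triple bonds are gone. On both sides the aryl group stands on C6, directly on an atom whose bonds change. Its fluorines stand further off, on the aryl ring.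

A difference of 1.0 kcal/mol or less is too close to call; above that, the lower reaction energy is the more negative or less positive one; what is compared throughout is the electronic reaction energy in the gas phase; structures are not part of the comparison: reactants and products are those optimised at B3LYP-D3(BJ)/def2-SVP for both levels; right-hand side less left-hand side, taken between the separate, relaxed molecules of the two sides: that is either member's reaction energy.

The 2-fluorophenyl member has a reaction energy of -77.5 kcal/mol at M06-2X/def2-TZVP, the pentafluorophenyl member one of -80.4 kcal/mol: a difference of 2.9 kcal/mol, and the pentafluorophenyl member lies lower.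

At ωB97M-V/def2-TZVP, -84.9 kcal/mol is computed as the reaction energy of the 2-fluorophenyl member, -88.2 kcal/mol as that of the pentafluorophenyl member: the pentafluorophenyl member is lower in reaction energy by 3.3 kcal/mol.

The difference, the pentafluorophenyl member's reaction energy less the 2-fluorophenyl member's, is what a formal exchange would cost or give: the pentafluorophenyl member's reaction forwards together with the 2-fluorophenyl member's backwards.

Between M06-2X/def2-TZVP and ωB97M-V/def2-TZVP the shifts in reaction energy are -7.4 kcal/mol for the 2-fluorophenyl member, -7.8 kcal/mol for the pentafluorophenyl member; the difference was -2.9 kcal/mol and becomes -3.3 kcal/mol: a change of 0.4 kcal/mol.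

From 325 reactions of this class 434 pairs were formed and counted: a pair's difference changes by a median of 0.2 kcal/mol, against 7.1 kcal/mol for a reaction energy alone, both as sizes; in eight pairs out of ten the change is 0.6 kcal/mol or less; of 235 pairs with a lower member at M06-2X/def2-TZVP, that member is still the lower at ωB97M-V/def2-TZVP in 222, the other one in none, and the call is too close in 13; this pair is one of the pairs counted for the class.

If a further pair from the class is to be judged, estimate the difference at ωB97M-V/def2-TZVP by the one at M06-2X/def2-TZVP; eight times out of ten the two lie within 0.6 kcal/mol; the ranking is kept in 222 of 235 ranked pairs; one reaction energy alone shifts by 7.1 kcal/mol in the median, at least double the 0.2 kcal/mol of a difference; the accuracy of either level is not what these counts test.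

This pair's own difference changes by 0.4 kcal/mol between the two settings, within the rule's 0.6 kcal/mol; and the pentafluorophenyl member keeps the lower reaction energy from M06-2X/def2-TZVP to ωB97M-V/def2-TZVP.

How often such an estimate holds was counted on some computed cases of the class; for further cases it may hold less often.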